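The 4-methoxyphenyl member: `COc1ccc([C:7](=[CH2:2])[CH2:6][Se@@:8](C)=[O:4])cc1>>COc1ccc([C:7]([CH2:2][O:4][Se:8]C)=[CH2:6])cc1`. The tert-butoxy member: `CC(C)(C)O[C:7](=[CH2:2])[CH2:6][Se@@:8](C)=[O:4]>>CC(C)(C)O[C:7]([CH2:2][O:4][Se:8]C)=[CH2:6]`. Taken from left to right as drawn, each of the two reactions is a [2,3]-sigmatropic rearrangement of an allylic sulfoxide or selenoxide (the Mislow-Evans type).

The single change between the two structures is the group on C7: a 4-methoxyphenyl ring, bonded through a ring carbon, in the 4-methoxyphenyl member, and a tert-butoxy group, bonded through its oxygen, in the tert-butoxy member. The bond changes are the same in both, so one account covers the pair. Left-hand side: C7 carries the methylene end C2 by a double bond and the methylene C6 by a single bond; C6 is bonded to Se8, and Se8 carries O4, drawn with a double bond. Right-hand side: C7 carries C6 as the methylene end, and the chain runs from C7 through C2 and O4 to Se8. New on the right is C2-O4. Gone from the right is C6-Se8. C2-C7 drops to a single bond, C7-C6 rises to a double bond, and Se8-O4 drops to a single bond. The changed group sits on C7 on both sides, directly on an atom whose bonds change, and C2 and C6 are its neighbours there. Note for later: C7 is two bonds from Se8 on the left and two bonds from O4 on the right.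

Structures are not part of the comparison: reactants and products are the gas-phase ones in both media; which member has the lower, that is the more negative, reaction energy is said only for differences above 1.0 kcal/mol; the level B3LYP-D3(BJ)/def2-SVP and electronic energy are common to the four reaction energies; right-hand side less left-hand side, taken between the reactant and the product, each at its lowest located minimum: that is either member's reaction energy. In the gas phase, -18.4 kcal/mol is computed as the reaction energy of the 4-methoxyphenyl member, -16.8 kcal/mol as that of the tert-butoxy member; the difference comes to 1.6 kcal/mol, and the lower value belongs to the 4-methoxyphenyl member. The reaction energies in a conductor-like polarizable continuum model of acetonitrile are -14.0 kcal/mol (the 4-methoxyphenyl member) and -12.1 kcal/mol (the tert-butoxy member): a difference of 1.9 kcal/mol, and the 4-methoxyphenyl member lies lower. The difference, the tert-butoxy member's reaction energy less the 4-methoxyphenyl member's, is itself a reaction energy: that of a formal exchange, the tert-butoxy member's reaction run forwards and the 4-methoxyphenyl member's run backwards. From the gas phase to the conductor-like model of acetonitrile, +4.4 kcal/mol is the shift of the 4-methoxyphenyl member's reaction energy and +4.7 kcal/mol that of the tert-butoxy member's: the difference goes from +1.6 kcal/mol to +1.9 kcal/mol, a change of 0.3 kcal/mol. In this class, where 66 pairs of 59 reactions are counted, a reaction energy shifts by 4.7 kcal/mol in the median, a difference by 0.5 kcal/mol (sizes only); eight in ten differences change by 1.0 kcal/mol at most; a lower member is named in the gas phase in 39 pairs; in the conductor-like model of acetonitrile that member stays lower in 26, gives way in none, and the call is too close in 13; this pair is one of the pairs counted for the class. If a pair is a new one of this class, no correction is applied: the difference in the gas phase is taken over in the conductor-like model of acetonitrile, and eight times out of ten that misses by 1.0 kcal/mol or less; the lower member stays the lower in 26 of 39 pairs that can be ranked; one reaction energy alone shifts by 4.7 kcal/mol in the median, at least double the 0.5 kcal/mol of a difference; the 1.0 kcal/mol reflects how the differences scatter, not how accurate the continuum model is. This pair: a change of 0.3 kcal/mol in the difference, within the 1.0 kcal/mol that covers eight pairs in ten; in the gas phase as in the conductor-like model of acetonitrile, the lower reaction energy belongs to the 4-methoxyphenyl member.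

How often such an estimate holds was counted on some computed cases of the class; for further cases it may hold less often.

The gas-phase reaction energies are better taken from ωB97M-V/def2-TZVP, which on the same geometries gives -13.6 kcal/mol for the 4-methoxyphenyl member and -12.8 kcal/mol for the tert-butoxy member.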